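The diene `Fc1ccc([C:3]([CH:7]=[CH2:8])=[CH2:2])cc1` carries a fluorophenyl group on C3, an inner carbon of its four-carbon chain. C3 is joined to the methylene end C2 by a double bond and to C7 by a single bond, and C7 is doubly bonded to the other methylene end, C8. The partner `C[C:6]#[C:9]C#N` is an alkyne with a methyl group on C6 and a cyano group on C9. The diene has two unlike ends, and the alkyne has two unlike carbons.

Which way round can the two molecules join? One way is the para path: `Fc1ccc([C:3]([CH:7]=[CH2:8])=[CH2:2])cc1.C[C:6]#[C:9]C#N>>C[C:6]1=[C:9](C#N)[CH2:8][CH:7]=[C:3](c2ccc(F)cc2)[CH2:2]1`. Here C8-C9 and C2-C6 form, and the ring closes with the aryl-bearing C3 across from the cyano-bearing C9. The other way is the meta path, which ends in `C[C:6]1=[C:9](C#N)[CH2:2][C:3](c2ccc(F)cc2)=[CH:7][CH2:8]1`. Here C8-C6 and C2-C9 form, and C2 stands between C3 and C9 in the ring. On either path C7-C3 rises to a double bond, while C3-C2 and C8-C7 drop to single bonds and C6-C9 drops from a triple to a double bond.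

What should the substituents do to this choice? The forecaster reasoned that the aryl group would raise the diene's occupied orbital and polarize it. It expected the largest frontier coefficient of the diene at C2, next to the substituted carbon. It thought that the cyano group would lower the alkyne's empty orbital and place the alkyne's largest coefficient at C6. The forecaster expected that matching these two large coefficients would join C2 to C6 and C8 to C9. The meta path should mismatch the polarization, and its transition state should be less stabilized by charge transfer. The forecaster expected that the para path would have the lower barrier.

Unless the sentence names something else, read every energy as electronic energy at ωB97M-V/def2-TZVP on geometries from B3LYP-D3(BJ)/def2-SVP in the gas phase and every barrier as measured from the separated molecules. On the two barriers, the blind forecast that the para path would have the lower barrier does not hold: the barrier in electronic energy above the separated molecules at ωB97M-V/def2-TZVP//B3LYP-D3(BJ)/def2-SVP in the gas phase on the para path, 21.3 kcal/mol, and that on the meta path, 20.9 kcal/mol, are about the same.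

How far have the bonds come at each saddle point? By bond order is meant the Wiberg bond order in the IAO basis, at B3LYP-D3(BJ)/def2-SVP. At each transition state the reacting atoms form a ring of six atoms. On the para path, C8-C9 at the para transition state, 2.50 Å, is longer than C2-C6, 2.14 Å, and at the para transition state, C2-C6 is further along than C8-C9.

The meta saddle point comes next. There, C2-C9 at the meta transition state, 2.36 Å, is longer than C8-C6, 2.25 Å.

How far apart do the two paths stand in energy? The barrier in electronic energy above the separated molecules at ωB97M-V/def2-TZVP//B3LYP-D3(BJ)/def2-SVP in the gas phase of the meta path and that of the para path lie 0.4 kcal/mol apart, which counts as about the same. The meta path and the para path lie too close to name a winner.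

What can be compared at the two saddle points? Two questions can be put to the forming bonds: how far they have come as a pair, and how evenly. On the distance covered, the mean share of their change in bond order that the two forming bonds have made at the para transition state, 28%, and that at the meta transition state, 28%, are about the same. On evenness, the synchronicity at the meta transition state, 0.89, is larger than that at the para transition state, 0.72. As for the place along the path, the transition state is early in both paths.

What about the products? The reaction energy in electronic energy between the separate, relaxed molecules of the two sides at ωB97M-V/def2-TZVP//B3LYP-D3(BJ)/def2-SVP in the gas phase on the para path, -65.4 kcal/mol, and that on the meta path, -65.3 kcal/mol, are about the same.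

One more comparison uses the energies from the method of the geometries themselves. The barrier in electronic energy above the separated molecules at B3LYP-D3(BJ)/def2-SVP in the gas phase on the para path, 15.0 kcal/mol, and that on the meta path, 15.4 kcal/mol, are about the same.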